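Start with the ring of atoms in which the bonds change, and to find it, read the reaction as drawn: `CC[N+:1](=[CH2:3])[O-:5].CN(C)C(=O)C[C:7]#[CH:8]>>CC[N:1]1[CH2:3][C:7](CC(=O)N(C)C)=[CH:8][O:5]1`. At the saddle point the reacting atoms C3, N1, O5, C8 and C7 form a ring of five atoms. As drawn, from left to right, this step is a 1,3-dipolar cycloaddition of a nitrone to an alkyne.

What can you read off the drawing? C3 is a methylene end bonded to N1, and N1 also holds O5 and an ethyl group. C7 and C8 are the two carbons of the triple bond. C7 carries the side chain with the dimethylamide group, and C8 carries a hydrogen. Which atoms meet? C3 meets C7, and O5 meets C8, so two bonds form: C3-C7 and O5-C8. C3-N1 drops to a single bond. C7-C8, a triple bond on the left, is drawn as a double bond on the right.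

Where was the geometry found? The saddle point and the minima on both sides were optimised at B3LYP-D3(BJ)/def2-SVP. The other two levels, B3LYP-D3(BJ)/6-31G(d) and ωB97X-D/6-311+G(d,p), are single points on those geometries. So you have two open questions. What does each of those levels do to the barrier? And how high is the barrier at each?

Before any energy, fix the convention: unless something else is named, barriers are counted from the complex of the two partners and given in electronic energy, in the gas phase, at B3LYP-D3(BJ)/def2-SVP.

Take the level with the new basis set alone as your first case: from B3LYP-D3(BJ)/def2-SVP to B3LYP-D3(BJ)/6-31G(d)//B3LYP-D3(BJ)/def2-SVP the barrier, counted from the complex of the two partners, moves by 0.6 kcal/mol: the two values count as about the same; both barriers are in electronic energy in the gas phase. Now change functional and basis set at once: from B3LYP-D3(BJ)/def2-SVP to ωB97X-D/6-311+G(d,p)//B3LYP-D3(BJ)/def2-SVP the barrier, counted from the complex of the two partners, rises by 4.3 kcal/mol; both barriers are in electronic energy in the gas phase.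

And the barriers themselves? In the calculation, the barrier in electronic energy above the complex of the two partners in the gas phase, always with the saddle point and the minima on both sides as optimised at B3LYP-D3(BJ)/def2-SVP, comes to 16.9 kcal/mol at B3LYP-D3(BJ)/def2-SVP, 16.3 kcal/mol at B3LYP-D3(BJ)/6-31G(d) and 21.2 kcal/mol at ωB97X-D/6-311+G(d,p).

Now turn to the two ends of the path. What does the whole step release? The calculation assigns it a -40.0 kcal/mol reaction energy between the minima at the two ends of the path, in electronic energy at B3LYP-D3(BJ)/def2-SVP in the gas phase. Take the first single-point level next, and you find a -42.1 kcal/mol reaction energy between the minima at the two ends of the path, in electronic energy at B3LYP-D3(BJ)/6-31G(d)//B3LYP-D3(BJ)/def2-SVP in the gas phase. The remaining level closes your list with a -40.1 kcal/mol reaction energy between the minima at the two ends of the path, in electronic energy at ωB97X-D/6-311+G(d,p)//B3LYP-D3(BJ)/def2-SVP in the gas phase.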